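Let us start with the ring on the board, `C[C@:4]1(c2ccc([N+](=O)[O-])cc2)[CH:7]=[CH:8][CH2:1][S:6]1(=O)=O`. We count five ring atoms: S6, C1, C8, C7 and C4. S6 carries two oxygens and sits between C1 and C4. C1 is a plain methylene end. C4 is the busy corner: it holds a methyl group and a nitrophenyl ring, and it is bonded to S6 and to C7. C7 and C8 carry one hydrogen each and share the ring's double bond.

The second starting structure, `C[C@@:4]1(c2ccc([N+](=O)[O-])cc2)[CH:7]=[CH:8][CH2:1][S:6]1(=O)=O`, has the same atoms and the same connections. Only the sense at C4 differs: the two are mirror images, and either enantiomer can take either of the two paths below.

What has to happen? C4-S6 and C1-S6 both break, and S6 leaves with its two oxygens as sulfur dioxide. C4-C7 rises to a double bond, C8-C1 rises to a double bond, and C7-C8 drops to a single bond. What remains of the ring is a chain of four carbons, C4, C7, C8 and C1, with both groups on the C4 end.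

The list of bonds is the same on both paths, and the fork lies in the geometry of the new double bond at C4-C7. On the E-alkene path we write `C[C@:4]1(c2ccc([N+](=O)[O-])cc2)[CH:7]=[CH:8][CH2:1][S:6]1(=O)=O>>C/[C:4](c1ccc([N+](=O)[O-])cc1)=[CH:7]\[CH:8]=[CH2:1].O=[S:6]=O`, and the chain comes off as `[CH2:1]=[CH:8]/[CH:7]=[C:4](\C)c1ccc([N+](=O)[O-])cc1`. There the methyl group stands on the same side of C4-C7 as C8. On the Z-alkene path we write `C[C@@:4]1(c2ccc([N+](=O)[O-])cc2)[CH:7]=[CH:8][CH2:1][S:6]1(=O)=O>>C/[C:4](c1ccc([N+](=O)[O-])cc1)=[CH:7]/[CH:8]=[CH2:1].O=[S:6]=O`, and the chain comes off as `C=C/C=C(/C)c1ccc([N+](=O)[O-])cc1`. There the nitrophenyl ring takes that side.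

From these structures the forecaster reasoned that one group on C4 must swing inward toward C8 as the ring opens, while the other would swing outward. The forecaster thought that the inward group would be pressed hardest at the transition state. The forecaster judged that a compact methyl group could tolerate that place. It reasoned that the broad nitrophenyl ring would have to tilt out of conjugation or run into the hydrogen on C8, but it was mistaken about that hydrogen, which points away as the five-membered ring opens: the inward group faces the C1 methylene instead. It argued that an outward ring could stay conjugated with the developing C4-C7 bond. The forecaster expected that the E-alkene path would have the lower barrier.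

Barriers are counted from the reactant at its lowest located minimum; unless something else is named they are given in electronic energy, in the gas phase, at ωB97M-V/def2-TZVP//B3LYP-D3(BJ)/def2-SVP. The blind forecast that the E-alkene path would have the lower barrier does not hold: the barrier in electronic energy above the reactant at its lowest located minimum at ωB97M-V/def2-TZVP//B3LYP-D3(BJ)/def2-SVP in the gas phase on the Z-alkene path, 32.4 kcal/mol, and that on the E-alkene path, 32.6 kcal/mol, are about the same.

With both heights on the board, the barrier in electronic energy above the reactant at its lowest located minimum at ωB97M-V/def2-TZVP//B3LYP-D3(BJ)/def2-SVP in the gas phase of the E-alkene path and that of the Z-alkene path lie 0.2 kcal/mol apart, which counts as about the same. The Z-alkene path and the E-alkene path lie too close to name a winner.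

What do the two saddle points look like? We have two breaking bonds to watch on each path, C4-S6 and C1-S6. The bond orders are of Wiberg's kind, in the IAO basis, at B3LYP-D3(BJ)/def2-SVP. Where along the way does each structure sit? The transition state is central in both paths. Reading the breaking bonds across the board, the two paths are about the same in the mean share of their change in bond order that the two breaking bonds have made, the share of its change in bond order that C4-S6 has made, the share of its change in bond order that C1-S6 has made and the synchronicity, all at the transition state.

Now the far side of the step, with the diene and sulfur dioxide as separate molecules. Here we write down a reaction energy on the E-alkene path of 13.6 kcal/mol in electronic energy between the separate, relaxed molecules of the two sides at ωB97M-V/def2-TZVP//B3LYP-D3(BJ)/def2-SVP in the gas phase. Next to it goes a reaction energy on the Z-alkene path of 13.6 kcal/mol in electronic energy between the separate, relaxed molecules of the two sides at ωB97M-V/def2-TZVP//B3LYP-D3(BJ)/def2-SVP in the gas phase. The reaction energy in electronic energy between the separate, relaxed molecules of the two sides at ωB97M-V/def2-TZVP//B3LYP-D3(BJ)/def2-SVP in the gas phase on the Z-alkene path, 13.6 kcal/mol, and that on the E-alkene path, 13.6 kcal/mol, are about the same.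

One more pair of heights belongs on the board. We note a barrier on the E-alkene path of 18.1 kcal/mol in electronic energy above the reactant at its lowest located minimum at B3LYP-D3(BJ)/def2-SVP in the gas phase. Beside it we note a barrier on the Z-alkene path of 18.4 kcal/mol in electronic energy above the reactant at its lowest located minimum at B3LYP-D3(BJ)/def2-SVP in the gas phase.

Before we put the pen down, we read this pair side by side: the barrier in electronic energy above the reactant at its lowest located minimum at B3LYP-D3(BJ)/def2-SVP in the gas phase on the Z-alkene path, 18.4 kcal/mol, and that on the E-alkene path, 18.1 kcal/mol, are about the same.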